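We begin with what sits on the metal, and we put the step on the board: `[CoH:6]<-1(<-[C-]#[O+])(<-[P:3](C)(C)c2ccccc2)(<-[CH:4](=[CH2:5]1)Cc1c(C(=O)OC)[n+]([O-])c2c([n+]1[O-])cc(c(c2)C)C)<-[C-:1]#[O+]>>[Co:6]([CH2:5][CH2:4]Cc1[n+]([O-])c2c([n+]([O-])c1C(OC)=O)cc(C)c(c2)C)(<-[C-]#[O+])(<-[P:3](C)(C)c1ccccc1)<-[C-:1]#[O+]`. Arrows in the drawing mark ligand atoms that lend electrons to the metal, and arrows from neighbouring carbons stand together for one side-on hold. The ligands of Co6 at the start include dimethylphenylphosphine and two carbon monoxide ligands. Co6 also carries the hydrogen H6 and the alkene C4-C5. The phenyl and methyl groups stay on P3 throughout. From C4 a methylene link runs to a quinoxaline ring with oxygen on each ring nitrogen, a methyl ester beside the link, and methyl groups on its benzene ring. In the end drawing, C5 is attached to Co6 by a single bond and C4 carries the former H6. The step is an insertion of an alkene into a cobalt-hydrogen bond that gives the linear alkyl. C4-H6 forms, and Co6-H6 and Co6-C4 pass into an agostic contact. The source of both geometries and energies is a neural network potential, OrbMol v2; OrbMol v2 approximates ωB97M-V/def2-TZVPD, and a small network taught at this level on similar steps corrected geometries and energies alike.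

The drawing leaves several questions on the board. How does the alkene lie against the metal-hydrogen bond? The alkene starts turned across the bond from Co6 to H6 and has not fully lined up at the transition state. Where does the phosphine stand relative to the moving hydrogen? On Co6, P3 starts opposite H6, and at the end it stands beside H6. Does the end drawing give the full contact around the metal? Though it is not drawn, at the end H6 and C4 are still held by Co6, an agostic contact. Which spin state do we take? The complex was computed as a singlet throughout. How far did the search go? Forms with the ligands rearranged were not computed, and no other reactive group of the molecule was examined.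

Now we follow the shape through the step. Does the metal keep its hold on C4 during the climb? At the outset Co6-C4 is 2.08 Å, at the top 2.08 Å, at the finish 2.19 Å. Does H6 leave the metal early? Co6-H6 reads 1.49 Å at the top, against 1.46 Å at the outset and 1.70 Å at the finish. How does H6 arrive on carbon? C4-H6 runs from 1.61 Å at the top to 1.18 Å at the finish. Does the alkene stretch along the way? C4-C5 goes from 1.40 Å at the outset to 1.42 Å at the top and to 1.49 Å at the finish. What happens at C5 and at the carbonyl carbon C1? At the top Co6-C5 is 2.03 Å, at the finish 1.96 Å, and Co6-C1 moves from 1.77 Å at the outset to 1.79 Å at the top and to 1.75 Å at the finish. Which angles frame the metal and H6? The angle C5-Co6-H6 is 84° at the top, and the angle Co6-H6-C4 is 84° at the top.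

What does the step cost? Numbers mean gas-phase electronic energy, measured from the first minimum. On this scale we read a barrier of 7.9 kcal/mol. A single starting conformer underlies the barrier. The step ends 2.7 kcal/mol above its start, and we write down a return barrier of 5.2 kcal/mol. Zero-point energy is not part of the electronic energies, while a hydrogen moves in this step. Which carbon ends on cobalt was set by the drawing and not found by the calculation.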